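`COC(=O)[C:2](C#N)=[N+:9]=[N-:8].FC(F)(F)[C:1]#[CH:5]`

Two bonds have to be made in this cycloaddition, C2-C5 and N8-C1, and none is broken outright. The partners are the diazo compound `COC(=O)[C:2](C#N)=[N+:9]=[N-:8]` and the alkyne `FC(F)(F)[C:1]#[CH:5]`. In the first, C2 carries a methyl ester group and a cyano group and is joined through N9 to the terminal N8. In the second, C1 bears the trifluoromethyl group and C5 bears a hydrogen atom. The product `COC(=O)[C@:2]1(C#N)[N:9]=[N:8][C:1](C(F)(F)F)=[CH:5]1` is a ring of five atoms in which C2 has four substituents, N9 and N8 share a double bond, and C1 and C5 share another. As drawn, C2-N9 drops to a single bond, and C5-C1, a triple bond in the alkyne, is a double bond in the product. The whole change reads `COC(=O)[C:2](C#N)=[N+:9]=[N-:8].FC(F)(F)[C:1]#[CH:5]>>COC(=O)[C@:2]1(C#N)[N:9]=[N:8][C:1](C(F)(F)F)=[CH:5]1`.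

The drawn structures leave several things open. How high is the barrier? Where on the path does the transition state lie? How far has each of the two new bonds come at a given point of the path? Does the path pass through one stage or through several?

The reacting atoms C2, N9, N8, C1 and C5 form a ring of five atoms at the transition state, with the ester carbonyl group s-trans to the reacting C2-N9 double bond. On the conventions, the charges are IAO charges and the bond orders are of Wiberg's kind, in the IAO basis. For the energies, what follows is electronic energy at B3LYP-D3(BJ)/def2-SVP in the gas phase wherever nothing else is named, with each barrier counted from the complex of the two partners. On the last of the questions, the path has a single stage.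

The path is followed here from the reactant end, and the quantities to watch are the two distances across the closing ring and their bond orders. On the reactant side of the summit the calculation locates a point worth reading in full: 24% into the stretch of the path in which the bonds change, the electronic energy at B3LYP-D3(BJ)/def2-SVP in the gas phase stands at 21.0 kcal/mol above the complex of the two partners; C2-C5 is 2.35 Å long (bond order 0.18), N8-C1 is 2.30 Å long (0.18).

The next matter is the summit itself. According to the computed path, the transition state comes at 36% of the stretch of the path in which the bonds change, and judged by how far the bond changes have come, the transition state is early.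

Beyond the summit the same two contacts are again the thing to look at, now on the product side. There, 49% into the stretch of the path in which the bonds change, the electronic energy at B3LYP-D3(BJ)/def2-SVP in the gas phase stands at 20.2 kcal/mol above the complex of the two partners; C2-C5 is 2.07 Å long (bond order 0.49), N8-C1 is 2.06 Å long (0.47).

A separate marker for each new bond is the place where its change reaches the midpoint. For the carbon-carbon contact, C2-C5 is half changed at 49% of the stretch of the path in which the bonds change. For the nitrogen-carbon contact, N8-C1 is half changed at 54% of that stretch.

There remains the height of the summit. The path's own level yields a barrier in electronic energy above the complex of the two partners at B3LYP-D3(BJ)/def2-SVP in the gas phase that comes to 22.6 kcal/mol. A single-point evaluation on the same geometries returns a barrier in electronic energy above the complex of the two partners at ωB97M-V/def2-TZVP//B3LYP-D3(BJ)/def2-SVP in the gas phase that comes to 24.2 kcal/mol.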